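In `CC[C:2](/[CH:8]=[CH:5]\[CH:1]=[CH2:3])=[C:6]=O>>CC[C:2]1=[CH:8][CH:5]=[CH:1][CH2:3][C:6]1=O`, the ketene carbon C6 carries the oxygen and is doubly bonded to C2, which bears an ethyl group, while C3 at the other end of the open chain is a terminal methylene. As drawn, from left to right, this step is a six-electron ring closure of a dienylketene to a cyclohexa-2,4-dienone. The reactant is an open-chain ketene: from C2 a chain of four carbons runs through C8, C5 and C1 to C3, with double bonds at C8-C5 and C1-C3. The product is a cyclic ketone with a six-membered carbocycle. The new bond is C6-C3, which joins the ketene carbon to the methylene carbon. C6-C2 drops to a single bond. C8-C5 drops to a single bond. C1-C3 drops to a single bond. C2-C8 rises to a double bond. C5-C1 rises to a double bond. In the product, C3 is a ring methylene between C1 and C6, and C6 is a carbonyl carbon flanked by C3 and the ethyl-bearing C2. A reaction energy is the difference between the reactant and the product, each at its lowest located minimum; the energies are electronic, in the gas phase; the geometries come from B3LYP-D3(BJ)/def2-SVP and stay the same at both levels. From M06-2X/def2-TZVP to ωB97M-V/def2-TZVP this step's reaction energy goes from -28.8 kcal/mol to -30.9 kcal/mol; that is a shift of -2.1 kcal/mol. For this class (127 counted steps), the shift has its median at -2.3 kcal/mol; -3.1 kcal/mol to -1.8 kcal/mol holds eight of ten; this step, one of those counted, lies inside that span. As to a further step of the class, the class's rule gives that step's reaction energy at ωB97M-V/def2-TZVP as the one at M06-2X/def2-TZVP less 2.3 kcal/mol, allowing 0.8 kcal/mol, that span's farthest reach from its median; the margin tells how well the one level can stand in for the other in this class, not how accurate either is. For this step the rule yields -28.8 kcal/mol less 2.3 kcal/mol, that is -31.1 kcal/mol; at ωB97M-V/def2-TZVP the calculation gives -30.9 kcal/mol, a gap of 0.2 kcal/mol, inside the margin.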